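Study notes, this step: `N#CC[N:4]=[N+:7]=[N-:8].CC(=O)N[CH:1]=[CH2:2]>>CC(=O)N[C@H:1]1[N:4](CC#N)[N:7]=[N:8][CH2:2]1`. Two bonds form, N4-C1 and N8-C2, and no bond breaks outright as drawn. What gives way is bond order: N4-N7 drops to a single bond and C1-C2 drops to a single bond. N7-N8 is drawn double on both sides of the arrow.

Now the partners. The azide is a chain of three nitrogens: N4 carries the cyanomethyl group, N7 bears the formal plus charge, and N8 is the terminal nitrogen with the formal minus charge. The other partner is a vinyl group on an amide nitrogen: C1 is the carbon joined to that nitrogen, and C2 is the methylene end.

Which end goes where? As drawn, N4 bonds to C1 and N8 bonds to C2, so the substituted nitrogen of the azide meets the carbon with the acetamido group, and the terminal nitrogen meets the methylene end.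

Read around the product: C1, N4, N7, N8, C2 and back to C1, a five-membered ring of three nitrogens and two carbons. N4 now has three single bonds, one of them to the cyanomethyl group, N7 and N8 are the double-bonded pair, and C2 is a ring methylene. The formal charges of the azide are gone: every ring atom is neutral as drawn. C1 keeps its hydrogen and its acetamido group, and it is now a stereocentre, drawn with one configuration. The cyano group and the amide carbonyl stay as they are. N4-C1 and N8-C2 both form in the same step, and at the saddle point the reacting atoms form a ring of five atoms: N4, N7, N8, C2 and C1.

Energies are electronic, at B3LYP-D3(BJ)/def2-SVP; the barrier is counted from the complex of the two partners; each number in a solvent rests on single points at the gas-phase geometries and is set against the gas phase; 0.5 kcal/mol or less counts as about the same. The calculation finds a barrier of 16.7 kcal/mol in the gas phase. Acetonitrile lowers the barrier by 0.4 kcal/mol in the conductor-like model and lowers it by 1.3 kcal/mol in SMD: the first counts as about the same as in the gas phase. Toluene lowers the barrier by 0.2 kcal/mol in the conductor-like model and lowers it by 1.3 kcal/mol in SMD: the first counts as about the same as in the gas phase. Between the two solvents in the conductor-like model the barrier differs by 0.2 kcal/mol, which counts as about the same. Charges are IAO charges. The labelled atoms are N4, N7 and N8 of the azide chain and C1 and C2 of the vinyl group; N4-C1 and N8-C2 form at them, N4-N7 and C1-C2 drop to a single bond, and N7-N8 is drawn double on both sides. At the transition state the labelled atoms bear 0.27 e less charge, signs aside, than at the reactant end of the path. In every 100 steps computed alike whose labelled atoms bear over 0.10 e less charge, signs aside, at the transition state, acetonitrile in the conductor-like model lowers the barrier in 31, raises it in 31 and leaves it about the same in 38: this step belongs to the 38 with about the same barrier; in SMD acetonitrile lowers this step's barrier.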